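The forecaster could see the structures and the list of bonds that change, and it could see no number from the calculation. The reaction as drawn is `O(c1c(c2c(cc1)c(cc[n:9]2)N1C[C@@H](C[C@H](C)C1)C)OC)C.C[CH2:8][Br:5]>>C1[C@@H](C[C@H](C)CN1c1cc[n+:9]([CH2:8]C)c2c(c(ccc12)OC)OC)C.[Br-:5]`.

What happens here is a substitution of halide by a pyridine-type nitrogen.

What do the structures show? N9 is the ring nitrogen of the substrate, and C8 is the methylene carbon of the bromoethane. The substrate also carries two methoxy groups and a six-membered amine ring with two methyl groups. N9-C8 forms and C8-Br5 breaks. The left side holds two neutral molecules, and the right side holds a cation and a bromide anion.

What did the forecaster make of this? The forecaster reasoned that the birth of two ions from neutral molecules would make the transition state costly. It reasoned that the separating ions would have only their mutual attraction to help them. The forecaster argued that the amino group would push density onto N9 and make N9 a better nucleophile. It thought that the neighbouring methoxy group would hinder the approach to N9. The forecaster judged that the methyl group on C8 would slow the attack somewhat. It also judged that bromide would be a good leaving group. The forecaster concluded with one figure for the barrier and one length for each changing bond. The C8-Br5 bond was expected to be well stretched at the saddle point. The forming N9-C8 bond was expected to be slightly longer than usual because of the hindrance.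

Which energies answer this?

The neural network potential OrbMol v2 gave both geometries and energies. Counting starts at the complex of both partners, in gas-phase electronic energy, if nothing else is said.

How large is the barrier? The step has a 31.0 kcal/mol barrier. The blind forecast of 27.0 kcal/mol for the barrier turned out 4.0 kcal/mol too low. The barrier belongs to one initial conformer.

What does the transition state look like? Wiberg bond orders and charges are those of GFN2-xTB. The two changing bonds appear as N9-C8 with a bond order of 0.39 in the transition structure and C8-Br5 with a bond order of 0.47. The three reacting atoms form N9-C8-Br5 at 162° at the saddle.

How long are the two changing bonds? Take N9-C8. The computation returns N9-C8 at 1.50 Å at the product end of the path and N9-C8 measuring 1.96 Å in the transition state. The forecast of 2.03 Å for N9-C8 lay 0.07 Å too long.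

There remains C8-Br5. The computed structures hold C8-Br5 measuring 1.96 Å at the start of the path and C8-Br5 measuring 2.56 Å in the transition state. The guess of 2.55 Å for C8-Br5 came out 0.01 Å too short. The potential was built to copy ωB97M-V in def2-TZVPD.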